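A step to keep for later, starting with what sits at the reacting atoms. In `[H]/N=[CH:2]/[C:9](N)=O`, C2 is an imine carbon with one hydrogen, and its neighbour C9 is an amide carbonyl carbon with an amino group and a carbonyl oxygen. In `C[C:5](N)=[O:8]`, C5 is a carbonyl carbon with a methyl group, an amino group and a double bond to O8. The step as drawn: `[H]/N=[CH:2]/[C:9](N)=O.C[C:5](N)=[O:8]>>[H]/N=[CH:2]/[C:5](C)(N)[O:8][C:9](N)=O`. The steps of one class all share one pattern of changing bonds between the same elements; in this step a carbon-carbon bond forms, a carbon-oxygen bond forms, a carbon-carbon bond breaks and a carbon-oxygen double bond becomes a single bond; the members are steps that start from two molecules, taken from a public data set and computed anew. Membership goes by the changing bonds and by which of them share an atom, not by what else the molecules bear; the largest member has 10 non-hydrogen atoms.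

The first molecule is iminoacetamide and the second is acetamide. C9-C2 is the single bond that joins the imine carbon to the amide carbon, and it breaks. C5-C2 forms, joining the imine carbon to the carbonyl carbon of acetamide. O8-C9 forms, joining the acetamide oxygen to the other carbonyl carbon. C5-O8 drops to a single bond. At the saddle point the reacting atoms C2, C5, O8 and C9 form a ring of four atoms. The product `[H]/N=[CH:2]/[C:5](C)(N)[O:8][C:9](N)=O` has the new chain C2, C5, O8, C9: C5 is a saturated carbon bearing the methyl group, the amino group, O8 and C2, and C9, a carbamate carbon, bears O8 where it held C2.

In this class two molecules meet at the saddle point; its barriers here are measured from the separated molecules, at B3LYP-D3(BJ)/def2-SVP, on that level's own geometries and harmonic frequencies, each gas ideal at 1 atm, 298.15 K. A Gibbs free energy of activation adds to the electronic barrier the changes in zero-point energy, thermal enthalpy and, times minus the temperature, entropy. For this step the calculation gives 67.7 kcal/mol in electronic energy and 82.4 kcal/mol in free energy: its correction is +14.7 kcal/mol. At the saddle point the two partners travel and tumble as one body; the free motion that is lost shows in the entropy term, +15.5 kcal/mol by itself. 72 of this class's steps give a median correction of +13.2 kcal/mol; their middle four fifths span +11.1 kcal/mol to +15.2 kcal/mol; the step told here lies inside that range. An estimate for a further step of the class: its electronic barrier and 13.2 kcal/mol on top, give or take 2.1 kcal/mol; at least four counted steps in five bear that out. Tried on this step: 67.7 kcal/mol and 13.2 kcal/mol add up to 80.9 kcal/mol; the calculation gives 82.4 kcal/mol: 1.5 kcal/mol off, inside the margin.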